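Let us begin with what the forecaster could see, and what it could not. It could see the two structures and the list of bonds that change, and it could see no number from the calculation. You start from the same place, so here is the reaction as drawn: `CO[CH2:6][CH2:4][CH:9]=O>>CO[C@@H:6]([CH:9]=O)[CH3:4]`.

Read it atom by atom. In the reactant, C4 is a methylene carbon that carries the formyl carbon C9, and its neighbour C6 carries the methoxy oxygen and the hydrogen H6. In the product, C6 still carries the methoxy oxygen, but C9 now stands on C6, and C4 has become a methyl group by taking up H6. So C4-C9 breaks and C6-H6 breaks, while C6-C9 forms and C4-H6 forms. The two carbons C4 and C6 stay joined throughout.

What would you make of that with only the drawing in hand? The forecaster reasoned that the formyl carbon and the hydrogen would have to pass each other in one concerted motion. It reasoned that both groups would have to bridge C4 and C6 at the same moment. The forecaster expected the hydrogen to bridge cheaply because of its small size. It expected the formyl carbon to bridge at greater cost, with some support from its carbonyl pi system. The forecaster thought the methoxy group would help a little as positive character appeared on C6. Against that, it reasoned that two bonds to carbon would be partly broken at once. The forecaster judged what all this would cost and settled on a figure for the barrier.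

What about the shape of the saddle point? The forecaster reasoned that reactant and product would lie close in energy, both being methoxy aldehydes of the same size. It concluded that the transition state would be central. It expected the formyl carbon to sit about equally far from C4 and C6, with the breaking distance slightly longer than the forming one.

Now we turn to the calculation, and you need its terms: the level is ωB97M-V/def2-TZVP//B3LYP-D3(BJ)/def2-SVP in the gas phase and the energies are given in electronic energy, unless something else is named; a barrier is counted from the minimum at the reactant end of the path.

So how high is the barrier? In the calculation, on the geometries optimised at B3LYP-D3(BJ)/def2-SVP, the saddle point's and those of the minima on both sides, the barrier in electronic energy above the minimum at the reactant end of the path in the gas phase comes to 97.9 kcal/mol at B3LYP-D3(BJ)/def2-SVP, 93.0 kcal/mol at M06-2X/def2-TZVP and 94.6 kcal/mol at ωB97M-V/def2-TZVP. The blind forecast of 65.0 kcal/mol for the barrier in electronic energy above the minimum at the reactant end of the path at ωB97M-V/def2-TZVP//B3LYP-D3(BJ)/def2-SVP in the gas phase lies 29.6 kcal/mol under the calculated value. The step as a whole comes with a reaction energy in electronic energy between the minima at the two ends of the path at ωB97M-V/def2-TZVP//B3LYP-D3(BJ)/def2-SVP in the gas phase that comes to -1.3 kcal/mol.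

Next, the geometry. Take the formyl carbon on its way to C6. The path ends with C6-C9 measuring 1.53 Å at the product end of the path, and the saddle point has C6-C9 measuring 1.64 Å at the transition state. The forecast of 1.95 Å for C6-C9 is 0.31 Å longer than the calculated value.

Now look at the other side of C9. The path opens with C4-C9 measuring 1.51 Å at the reactant end of the path, and the saddle point has C4-C9 measuring 1.56 Å at the transition state. The forecast of 2.00 Å for C4-C9 is 0.44 Å longer than the calculated value. The guess that the breaking distance would be slightly longer than the forming one does not hold: at the saddle point C4-C9 is shorter than C6-C9.

And the hydrogen? It opens with C6-H6 measuring 1.11 Å at the reactant end of the path. At the saddle point you find C6-H6 measuring 1.28 Å at the transition state and C4-H6 measuring 1.34 Å. The product end has C4-H6 measuring 1.10 Å at the product end of the path.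

Lengths alone leave one thing open, and for that you need one more convention: by bond order is meant the Wiberg bond order in the IAO basis, by charge the IAO charge, at B3LYP-D3(BJ)/def2-SVP. At the saddle point, the bond order of C4-H6 at the transition state, 0.40, is smaller than that of C6-C9, 0.70, and the bond order of C4-C9 at the transition state, 0.84, is larger than that of C6-H6, 0.47.

How far has each bond come? For the two bonds of the formyl carbon, C6-C9 has made 73% of its change in bond order at the transition state, and C4-C9 has made 15% of its change in bond order. For the two bonds of the hydrogen, C6-H6 has made 49% of its change in bond order, and C4-H6 has made 41% of its change in bond order. The four forming and breaking bonds have made 45% of their change in bond order on average, and the calculation gives a synchronicity of 0.75 at the transition state.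

Which bond moves out in front? Along the path C4-C9 lags behind C6-C9, and along the path C6-H6 changes before C4-C9. The path has a single stage.

And where does the saddle point stand along that path? The blind forecast that the transition state would be central holds: the saddle point is central.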